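`C/[N:8]=[N+:3](/C)[O-:4].CO[C:2]#[CH:9]`

A methyl group sits on N8, a second methyl group and the oxygen O4 sit on N3, and a methoxy group sits on C2, while C9 carries one hydrogen. The atoms divide between two molecules: partner A is `C/[N:8]=[N+:3](/C)[O-:4]`, which bears N3, O4 and N8, and partner B is `[CH:9]#[C:2]OC`, which bears C2 and C9. As drawn, N8 is double-bonded to N3, N3 bears a formal positive charge and O4 a formal negative one, and C2 and C9 are joined by a triple bond. Two bonds form, N8-C2 and O4-C9, and they close a ring of five atoms: C2, C9, O4, N3 and N8. In the drawn product, C2-C9 is a double bond, and N8-N3 and N3-O4 are single bonds. Charges are IAO charges and bond orders are Wiberg bond orders in the IAO basis, at B3LYP-D3(BJ)/def2-SVP.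

The forecaster reasoned that the methoxy group would push electron density onto C9 and leave C2 able to bear positive character. It reasoned that the negative charge of partner A was concentrated on O4, so that C9 would meet O4 at the first contact. N8 would then close onto C2, where the methoxy oxygen should stabilise the developing positive character. The forecaster concluded that O4-C9 would be shorter and further along in bond order than N8-C2. It judged that partner A would be a reluctant dipole, because its nitrogen-nitrogen pi system was stabilised and the oxygen lone pair was not strongly delocalised toward N8. It reasoned that the alkyne would also be a relatively poor partner.

The optimised saddle point has 2.13 Å for N8-C2 and 2.00 Å for O4-C9 at the transition state. For N8-C2, the forecast of 2.28 Å for N8-C2 is 0.15 Å longer than the calculated value and counts as a hit. The forecast of 1.97 Å for O4-C9 is 0.03 Å shorter than the calculated value and counts as a hit.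

How far have the two forming bonds come? The bond order of N8-C2 at the transition state, 0.35, and that of O4-C9, 0.40, are about the same. In terms of progress, N8-C2 stands at 36% of its change in bond order at the transition state, and O4-C9 stands at 38% of its change in bond order. On the relative advance of the two bonds, the blind forecast that O4-C9 would be further along than N8-C2 at the transition state does not hold: at the transition state, O4-C9 and N8-C2 are about equally far along. Along the path O4-C9 and N8-C2 change together, and the path runs in one stage. On average the two forming bonds stand at 37% of their change in bond order at the transition state, and the transition state is early. Among the bonds already present in the partners, the saddle point shows N8-N3 with a bond order of 1.32 at the transition state, C2-C9 with a bond order of 2.31 and N3-O4 with a bond order of 1.24.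

Which partner gives electrons? The gap from the HOMO of partner A to the LUMO of partner B at B3LYP-D3(BJ)/def2-SVP, 8.4 eV, is larger than the gap from the HOMO of partner B to the LUMO of partner A at B3LYP-D3(BJ)/def2-SVP, 5.5 eV. At the saddle point, partner B has given up 0.04 e of charge at the transition state, and partner A has taken up 0.04 e of charge at the transition state.

What remains is the height of the step. Energies are given in free energy (low modes after Grimme, 1 atm) at ωB97M-V/def2-TZVP//B3LYP-D3(BJ)/def2-SVP in the gas phase, unless something else is named, and a barrier is counted from the complex of the two partners. The calculation gives a 35.9 kcal/mol barrier in free energy (low modes after Grimme, 1 atm) above the complex of the two partners at ωB97M-V/def2-TZVP//B3LYP-D3(BJ)/def2-SVP in the gas phase. The blind forecast of 25.0 kcal/mol for the barrier in free energy (low modes after Grimme, 1 atm) above the complex of the two partners at ωB97M-V/def2-TZVP//B3LYP-D3(BJ)/def2-SVP in the gas phase lies 10.9 kcal/mol under the calculated value. Beyond the saddle point the path runs on to the ring, with a reaction energy of -28.0 kcal/mol in free energy (low modes after Grimme, 1 atm) between the minima at the two ends of the path at ωB97M-V/def2-TZVP//B3LYP-D3(BJ)/def2-SVP in the gas phase.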